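Which bonds change when this molecule gives off a hydrogen molecule, and what margin do I keep on a further step of this sort?

Take the drawing as it stands, with the reacting atoms labelled: `C1O[C@H]1[C@@H]1[O:5][CH2:4]1>>C1O[C@H]1[C@@H]1[O+:5]=[C-:4]1.[H][H]`. In this step a hydrogen-hydrogen bond forms, two carbon-hydrogen bonds break and a carbon-oxygen single bond becomes a double bond; the steps of its class, steps that start from one molecule, taken from two public data sets and computed anew, all share this pattern of bonds between the same elements. The sorting looks at the changing bonds and at which of them share an atom, at nothing beyond in the molecule; the members hold up to 8 non-hydrogen atoms.

Now to this molecule. The reactant `C1O[C@H]1[C@H]1[CH2:4][O:5]1` consists of two oxirane rings, each of three atoms, joined by a carbon-carbon bond between their methine carbons. The named atoms all belong to one of these rings. There C4 is the methylene end: it carries H4a and H4b, and it is bonded to O5 and to the methine carbon of that ring. O5 is the ring oxygen, uncharged, with one single bond to C4 and one to the same methine carbon. That methine carbon bears one hydrogen and the other oxirane ring.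

Both breaking bonds belong to the same carbon: C4-H4a breaks, C4-H4b breaks, and H4b-H4a forms, and this new bond is the molecule `[H][H]`. In the other product, `[C-:4]1=[O+:5][C@H]1[C@H]1CO1`, C4-O5 rises to a double bond; C4 now bears no hydrogen and a formal negative charge, and O5 bears a formal positive charge. At the saddle point, three of the four named atoms form a ring, and the remaining labelled atom lies outside it.

Both barriers count from the minimum at the reactant end of the path, at B3LYP-D3(BJ)/def2-SVP in the gas phase, with geometries and harmonic frequencies of that level; in this class one molecule passes through the saddle point. Zero-point energy is what a molecule's vibrations keep at absolute zero; a barrier takes in its change from starting point to saddle point. The electronic barrier of this step, 90.9 kcal/mol, becomes 84.7 kcal/mol with zero-point energy: the correction amounts to -6.2 kcal/mol. 64 steps counted for the class: a median correction of -6.6 kcal/mol, four in five between -7.0 kcal/mol and -6.3 kcal/mol; this step's correction lies over that range. To estimate a further step of this class, take 6.6 kcal/mol off its electronic barrier and expect to be within 0.4 kcal/mol, as for at least four in five counted steps. Checked on this step itself: 84.3 kcal/mol from the rule, 84.7 kcal/mol from the calculation, a distance of 0.4 kcal/mol, inside the margin; the margin is the greater distance from the median to an end of the range, so a step past the end nearer the median may still fall inside it.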